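`c1cc([C:9]#[N+:7][N-:2][CH:6]=[CH2:8])ccn1`

Let's begin with what sits where on the board. C9 carries a pyridine ring, bound through the ring carbon opposite the ring nitrogen, and C9 is triply bonded to N7, which bears the formal plus charge. N7 is joined to N2, which bears the formal minus charge. N2 carries a vinyl group: C6 with its one hydrogen, then C8, a methylene end. Here is the step on the board: `c1cc([C:9]#[N+:7][N-:2][CH:6]=[CH2:8])ccn1>>c1cc([C:9]2=[N:7][N:2]=[CH:6][CH2:8]2)ccn1`.

The step drawn here, read from left to right, is a 1,5-electrocyclisation of an N-vinyl nitrile imine.

Reading the two sides, we see that C9-C8 forms. The product as drawn holds a new five-membered ring. C6-C8 drops to a single bond, and N2-C6 rises to a double bond. C9-N7 is drawn triple on the left and double on the right.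

So how high is the saddle point between these two structures? And when we say "the barrier", which number do we mean? What happens to it as we move from one kind of energy to the next, and from where do we count it?

What follows is electronic energy at ωB97M-V/def2-TZVP on geometries from B3LYP-D3(BJ)/def2-SVP in the gas phase wherever nothing else is named, with each barrier counted from the reactant at its lowest located minimum. The calculation gives this step a 14.2 kcal/mol barrier in electronic energy above the reactant at its lowest located minimum at ωB97M-V/def2-TZVP//B3LYP-D3(BJ)/def2-SVP in the gas phase.

Let's walk along the ladder of energies. Zero-point energy is the next rung, and there the step has a 13.5 kcal/mol barrier in electronic energy with zero-point energy above the reactant at its lowest located minimum at ωB97M-V/def2-TZVP//B3LYP-D3(BJ)/def2-SVP in the gas phase. Enthalpy comes next, with a 12.7 kcal/mol barrier in enthalpy above the reactant at its lowest located minimum at ωB97M-V/def2-TZVP//B3LYP-D3(BJ)/def2-SVP in the gas phase. Going from electronic energy to enthalpy at B3LYP-D3(BJ)/def2-SVP in the gas phase lowers the barrier, counted from the reactant at its lowest located minimum, by 1.5 kcal/mol.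

What do we find once we reach free energy? The harmonic treatment yields a 14.9 kcal/mol barrier in free energy (harmonic, 1 atm) above the reactant at its lowest located minimum at ωB97M-V/def2-TZVP//B3LYP-D3(BJ)/def2-SVP in the gas phase.

Now the soft vibrations. The treatment after Grimme gives each vibration an entropy between that of a harmonic oscillator and that of a free rotor, the softer the vibration the closer to the rotor, while zero-point energy and enthalpy stay harmonic. That treatment yields a 14.4 kcal/mol barrier in free energy (low modes after Grimme, 1 atm) above the reactant at its lowest located minimum at ωB97M-V/def2-TZVP//B3LYP-D3(BJ)/def2-SVP in the gas phase.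

What about the standard state? Changing it brings us to a 14.9 kcal/mol barrier in free energy (harmonic, 1 M) above the reactant at its lowest located minimum at ωB97M-V/def2-TZVP//B3LYP-D3(BJ)/def2-SVP in the gas phase. With the soft vibrations treated after Grimme, the same change brings us to a 14.4 kcal/mol barrier in free energy (low modes after Grimme, 1 M) above the reactant at its lowest located minimum at ωB97M-V/def2-TZVP//B3LYP-D3(BJ)/def2-SVP in the gas phase.

Where does the count start? We have one molecule on the board, so there are two ways to name the zero here: the reactant at its lowest located minimum, and the minimum at the reactant end of the path. The second of these gives the step a 14.2 kcal/mol barrier in electronic energy above the minimum at the reactant end of the path at ωB97M-V/def2-TZVP//B3LYP-D3(BJ)/def2-SVP in the gas phase.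

And where does the step lead?

The step has a reaction energy of -37.6 kcal/mol in electronic energy between the minima at the two ends of the path at B3LYP-D3(BJ)/def2-SVP in the gas phase.

It shows a reaction energy of -50.1 kcal/mol in electronic energy between the minima at the two ends of the path at ωB97M-V/def2-TZVP//B3LYP-D3(BJ)/def2-SVP in the gas phase.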